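`CC[S@@:5](=O)[O:1][CH2:2][C:9]#[C:4]C#N`

Take two bonds, C4-S5 and C2-O1, and find them in the reaction as drawn: `CC[S@@:5](=O)[O:1][CH2:2][C:9]#[C:4]C#N>>CC[S@@:5](=O)(=[O:1])[C:4](C#N)=[C:9]=[CH2:2]`. The step drawn here, read from left to right, is a [2,3] rearrangement of a propargyl sulfinate to an allenyl sulfone. C4-S5 is the bond you have to make, and C2-O1 is the bond you have to break.

What is the molecule on the left? S5 carries an ethyl group and a doubly bonded oxygen, and a single bond joins it to O1. O1 is bonded to the methylene carbon C2, and C2 is bonded to C9. C9 and C4 share a triple bond, and C4 carries the cyano group.

And the molecule on the right? It is a sulfone: S5 has four partners, namely the ethyl group, two doubly bonded oxygens, one of them O1, and C4. C2 is now a methylene end, bonded to C9 and its two hydrogens.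

What else changes in the drawing? O1-S5 rises to a double bond, and C9-C2 rises to a double bond. C4-C9, a triple bond on the left, drops to a double bond. At the transition state, the reacting atoms S5, O1, C2, C9 and C4 form a ring of five atoms.

The energies are electronic, in the gas phase; reaction energies are differences between the reactant and the product, each at its lowest located minimum; the geometries come from B3LYP-D3(BJ)/def2-SVP and stay the same at both levels. From M06-2X/def2-TZVP to ωB97M-V/def2-TZVP this step's reaction energy goes from -7.0 kcal/mol to -10.8 kcal/mol; the shift is -3.8 kcal/mol. For this class (78 counted steps), the median shift is -3.1 kcal/mol and eight of ten fall between -3.6 kcal/mol and -2.5 kcal/mol; among those counted, this step lies under that span. For a further step in this class, take 3.1 kcal/mol off its reaction energy at M06-2X/def2-TZVP to estimate the one at ωB97M-V/def2-TZVP; 0.6 kcal/mol is the margin (how far that span reaches from its median); that margin is on the change of level alone. For this step the rule yields -7.0 kcal/mol less 3.1 kcal/mol, that is -10.1 kcal/mol; at ωB97M-V/def2-TZVP the calculation gives -10.8 kcal/mol; the difference, 0.7 kcal/mol, is outside the margin.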